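Begin at the reactant end of the path and take nothing on trust. The step as drawn is `C[SiH2:9][CH2:2]/[CH:1]=[CH:5]/C#N>>C[SiH2:9][C@H:5](C#N)[CH:1]=[CH2:2]`. Read the left side atom by atom. Si9 carries a methyl group and two hydrogens and is bonded to C2, a methylene carbon. C2 is joined to C1, and C1 is double-bonded to C5, which carries the cyano group and one hydrogen. Now the right side. Si9 sits on C5, which keeps its cyano group, and C1 and C2 make a terminal double bond, with C2 as the methylene end.

As drawn, from left to right, this step is a 1,3-silyl shift of an allylsilane.

The drawing demands this much: Si9-C5 forms and Si9-C2 breaks, while C2-C1 rises to a double bond and C1-C5 drops to a single bond. So silicon passes from one end of the three-carbon unit C2, C1, C5 to the other. A drawing gives the two ends of the route; for the stretch between them, the calculation has to speak. Energies are given in electronic energy at B3LYP-D3(BJ)/def2-SVP in the gas phase, unless something else is named, and a barrier is counted from the minimum at the reactant end of the path. Bond orders are Wiberg bond orders in the IAO basis and charges are IAO charges.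

Three atoms deserve scrutiny here: Si9, C2 and C5. Where does Si9 stand between C2 and C5 on the climb? The point at 25% of the stretch of the path in which the bonds change has an electronic energy at B3LYP-D3(BJ)/def2-SVP in the gas phase of 34.2 kcal/mol above the minimum at the reactant end of the path, with 2.69 Å for Si9-C5 (bond order 0.06), 2.12 Å for Si9-C2 (0.60).

The top of the climb needs its own look. Where along the path does the transition state lie? The transition state is reached at 54% of the stretch of the path in which the bonds change. How high is it? The climb comes out as a barrier of 45.7 kcal/mol above the minimum at the reactant end of the path, in electronic energy at B3LYP-D3(BJ)/def2-SVP in the gas phase. A second calculation gives a barrier of 44.7 kcal/mol above the minimum at the reactant end of the path, in electronic energy at ωB97M-V/def2-TZVP//B3LYP-D3(BJ)/def2-SVP in the gas phase.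

The two bonds at Si9 still need sorting out. Do Si9-C2 and Si9-C5 change together, or one after the other? Along the path Si9-C2 changes before Si9-C5. And at the transition state itself, which of the two has come further? Si9-C2 is further along than Si9-C5 at the transition state. How far have the two bonds got by their bond orders? The two forming and breaking bonds have made 51% of their change in bond order at the transition state, on average: by that measure (under 40% early, over 60% late) it is central; where it lies on the way, in per cent of the stretch, is another measure.

Past the top, attention goes back to C5. How close is Si9 to C5 by now, and what is left of Si9-C2? The point at 74% of the stretch of the path in which the bonds change has an electronic energy at B3LYP-D3(BJ)/def2-SVP in the gas phase of 40.0 kcal/mol above the minimum at the reactant end of the path, with 2.18 Å for Si9-C5 (bond order 0.48), 2.62 Å for Si9-C2 (0.08). The path goes on beyond the point at 74% of that stretch: the energy there is still 35.5 kcal/mol above the minimum at the product end of the path. Then comes a reaction energy of 4.5 kcal/mol between the minima at the two ends of the path, in electronic energy at B3LYP-D3(BJ)/def2-SVP in the gas phase.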